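The two reactants `[CH2:3]=[CH:6][O:7][CH2:2][C:5](=[CH2:1])C1CCCC1` and `[CH2:3]=[CH:6][O:7][CH2:2][C:5](=[CH2:1])CO` share one reacting framework and differ in a single group. In both, C5 carries a double bond to the methylene end C1 and a single bond to C2, and C2 is the methylene carbon bonded to O7. O7 in turn is bonded to the vinyl unit C6 and C3. The varied group stands on C5: a cyclopentyl group in one member, joined through a carbon of its five-membered ring, and a hydroxymethyl group in the other, joined through a methylene carbon that bears a hydroxyl group. C5 is therefore the central carbon of the allyl part, next to C1 and C2, and neither bond that forms or breaks ends on it. In this Claisen rearrangement C3-C1 forms and O7-C2 breaks. C6-O7 rises to a double bond, C2-C5 rises to a double bond, and C3-C6 and C5-C1 drop to single bonds. The products `[CH2:2]=[C:5]([CH2:1][CH2:3][CH:6]=[O:7])C1CCCC1` and `[CH2:2]=[C:5](CO)[CH2:1][CH2:3][CH:6]=[O:7]` keep the varied group on C5 and end in an aldehyde at C6. In both members the reacting atoms form a ring of six atoms in a boat.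

The forecaster judged the cyclopentyl group to be close to neutral for the barrier. The forecaster pictured the hydroxyl hydrogen of the hydroxymethyl group reaching O7. That contact would exist in the reactant, but it should be stronger at the transition state. Negative charge should build on O7 as the carbon-oxygen bond to C2 loosens. Part of the gain would already be present in the lowest reactant minimum, but the forecaster reasoned that the extra stabilisation at the transition state should remain. The forecaster expected the hydroxymethyl member to have the lower barrier, and it guessed a size for the gap.

What follows is electronic energy at ωB97M-V/def2-TZVP on geometries from B3LYP-D3(BJ)/def2-SVP in the gas phase wherever nothing else is named, with each barrier counted from the reactant at its lowest located minimum. On the direction of the effect, the blind forecast that the hydroxymethyl member would have the lower barrier holds: the barrier in electronic energy above the reactant at its lowest located minimum at ωB97M-V/def2-TZVP//B3LYP-D3(BJ)/def2-SVP in the gas phase for the cyclopentyl member, 38.7 kcal/mol, is higher than that for the hydroxymethyl member, 36.8 kcal/mol. The blind forecast of 1.5 kcal/mol for the gap by which the hydroxymethyl member would lie below the other, both barriers taken in electronic energy above the reactant at its lowest located minimum at ωB97M-V/def2-TZVP//B3LYP-D3(BJ)/def2-SVP in the gas phase, came out 0.4 kcal/mol too small, which counts as a hit. In the calculation, the barrier in electronic energy above the reactant at its lowest located minimum at ωB97M-V/def2-TZVP//B3LYP-D3(BJ)/def2-SVP in the gas phase of the cyclopentyl member lies 1.9 kcal/mol above that of the hydroxymethyl member.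

The group on C5 stands between C1 and C2, and the bonds to ask about are O7-C2 and C3-C1. Bond orders are Wiberg bond orders in the IAO basis, at B3LYP-D3(BJ)/def2-SVP. At the transition state of the hydroxymethyl member, O7-C2 is further along than C3-C1, and at the transition state of the cyclopentyl member, C3-C1 is less advanced than O7-C2. For the progress of these bonds, the two members are about the same in the mean share of their change in bond order that the two forming and breaking bonds have made, the share of its change in bond order that C3-C1 has made, the share of its change in bond order that O7-C2 has made and the synchronicity, all at the transition state. On the position along the path, the transition state is central in both members. At the far end of the step, the reaction energy in electronic energy between the separate, relaxed molecules of the two sides at ωB97M-V/def2-TZVP//B3LYP-D3(BJ)/def2-SVP in the gas phase for the cyclopentyl member, -16.5 kcal/mol, is higher than that for the hydroxymethyl member, -19.1 kcal/mol. Finally, the barrier in electronic energy above the reactant at its lowest located minimum at B3LYP-D3(BJ)/def2-SVP in the gas phase for the cyclopentyl member, 32.1 kcal/mol, is higher than that for the hydroxymethyl member, 30.5 kcal/mol.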